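`N#CC[N:9]=[N+:3]=[N-:4].CO[C:5]#[CH:2]`

What joins to what when this azide and this alkyne react, and what stands on each reacting atom as drawn? A methylene group bearing a cyano group sits on N9, the substituted end of the azide, a methoxy group sits on C5, and C2 carries one hydrogen: `N#CC[N:9]=[N+:3]=[N-:4].CO[C:5]#[CH:2]>>CO[c:5]1[n:4][n:3][n:9](CC#N)[cH:2]1`. The step drawn here, read from left to right, is a 1,3-dipolar cycloaddition of an azide to an alkyne. On the left stand two molecules. The azide `N#CC[N:9]=[N+:3]=[N-:4]` has a chain of three nitrogens, N9, N3 and N4, with a formal plus charge on N3 and a formal minus charge on N4. The alkyne `[CH:2]#[C:5]OC` has its triple bond C2-C5 at the end of the molecule, and the oxygen of its methoxy group links C5 to a methyl group. On the right stands one molecule, `CO[c:5]1[cH:2][n:9](CC#N)[n:3][n:4]1`, a triazole: a ring of five atoms with no formal charge. Its ring runs C5, N4, N3, N9, C2 and back to C5. Two bonds are new on the product side: N9-C2 forms between the substituted azide nitrogen and the alkyne carbon with the hydrogen, and N4-C5 forms between the terminal azide nitrogen and the alkyne carbon with the methoxy group. None is gone as drawn. C2-C5, a triple bond on the left, is a ring bond on the right, and N3-N4 is a ring bond too. One set of geometries, optimised at B3LYP-D3(BJ)/def2-SVP, serves both levels; electronic energies in the gas phase are used throughout; by reaction energy is meant the difference between the separate, relaxed molecules of the two sides. From B3LYP/def2-SVP to B3LYP-D3(BJ)/def2-SVP this step's reaction energy goes from -77.4 kcal/mol to -82.1 kcal/mol, a shift of -4.7 kcal/mol. Within the class, over 427 counted steps, the median shift is -6.7 kcal/mol, with eight of ten between -8.2 kcal/mol and -5.3 kcal/mol; this step is among those counted and lies over that span. For a further step in this class, the reaction energy at B3LYP-D3(BJ)/def2-SVP is estimated as the one at B3LYP/def2-SVP less 6.7 kcal/mol, usually to within 1.5 kcal/mol, that span's farthest reach from its median; that margin is on the change of level alone. For this step the rule yields -77.4 kcal/mol less 6.7 kcal/mol, that is -84.1 kcal/mol; the value computed at B3LYP-D3(BJ)/def2-SVP is -82.1 kcal/mol, 2.0 kcal/mol away, outside the margin.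

How often such an estimate holds was counted on some computed cases of the class; for further cases it may hold less often.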